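`C1COC(C2(C3OCCO3)C[C:4](=[O+:1][O-:5])C2)O1`

Let us look at what sits around C4 in the reaction on the board: `C1COC(C2(C3OCCO3)C[C:4](=[O+:1][O-:5])C2)O1>>C1COC(C2(C3OCCO3)C[C:4]3(C2)[O:5][O:1]3)O1`. The left-hand molecule is built on a four-membered carbon ring. Two methylene groups flank C4 in that ring. Opposite C4 stands a quaternary carbon, and it carries two dioxolane rings. C4 is drawn with a double bond to O1, which bears a formal positive charge. O1 is joined to O5, which bears a formal negative charge.

Now we read across the arrow. C4-O5 forms, and C4-O1 drops to a single bond. The right-hand molecule has a three-membered ring with two oxygens in it, joined in spiro fashion to the four-membered ring.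

The step drawn here, read from left to right, is a closure of a carbonyl oxide to a dioxirane.

What we want to know is plain enough. How high is the barrier on the way there? And what becomes of that figure as we change the kind of energy we quote?

Our convention for the board: the level is ωB97M-V/def2-TZVP//B3LYP-D3(BJ)/def2-SVP in the gas phase, the energies are given in electronic energy and a barrier is counted from the reactant at its lowest located minimum, unless something else is named. The calculation finds a 17.8 kcal/mol barrier in electronic energy above the reactant at its lowest located minimum at ωB97M-V/def2-TZVP//B3LYP-D3(BJ)/def2-SVP in the gas phase for this step.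

Let us now walk through the other kinds of energy, one at a time. Zero-point energy comes in, and the step has a 16.6 kcal/mol barrier in electronic energy with zero-point energy above the reactant at its lowest located minimum at ωB97M-V/def2-TZVP//B3LYP-D3(BJ)/def2-SVP in the gas phase. At B3LYP-D3(BJ)/def2-SVP in the gas phase, electronic energy with zero-point energy in place of electronic energy lowers the barrier, counted from the reactant at its lowest located minimum, by 1.2 kcal/mol.

We turn to enthalpy, where we write down a 16.4 kcal/mol barrier in enthalpy above the reactant at its lowest located minimum at ωB97M-V/def2-TZVP//B3LYP-D3(BJ)/def2-SVP in the gas phase. At B3LYP-D3(BJ)/def2-SVP in the gas phase, enthalpy in place of electronic energy lowers the barrier, counted from the reactant at its lowest located minimum, by 1.4 kcal/mol.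

Free energy is the next line on the board, and here the step has a 16.9 kcal/mol barrier in free energy (harmonic, 1 atm) above the reactant at its lowest located minimum at ωB97M-V/def2-TZVP//B3LYP-D3(BJ)/def2-SVP in the gas phase. At B3LYP-D3(BJ)/def2-SVP in the gas phase, free energy (harmonic, 1 atm) in place of electronic energy moves the barrier, counted from the reactant at its lowest located minimum, by 0.9 kcal/mol: the two values count as about the same.

The low modes deserve a word of their own. In the treatment after Grimme, each vibration gets an entropy between that of a harmonic oscillator and that of a free rotor, and the softer the vibration, the closer to the rotor, while zero-point energy and enthalpy stay harmonic. With that treatment we write a 16.8 kcal/mol barrier in free energy (low modes after Grimme, 1 atm) above the reactant at its lowest located minimum at ωB97M-V/def2-TZVP//B3LYP-D3(BJ)/def2-SVP in the gas phase.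

That leaves the standard state. For the harmonic treatment the entry becomes a 16.9 kcal/mol barrier in free energy (harmonic, 1 M) above the reactant at its lowest located minimum at ωB97M-V/def2-TZVP//B3LYP-D3(BJ)/def2-SVP in the gas phase. At B3LYP-D3(BJ)/def2-SVP in the gas phase, free energy (harmonic, 1 M) in place of electronic energy moves the barrier, counted from the reactant at its lowest located minimum, by 0.9 kcal/mol: the two values count as about the same. For the treatment after Grimme we write a 16.8 kcal/mol barrier in free energy (low modes after Grimme, 1 M) above the reactant at its lowest located minimum at ωB97M-V/def2-TZVP//B3LYP-D3(BJ)/def2-SVP in the gas phase.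

Where does the step lead? The path ends with a -25.6 kcal/mol reaction energy in electronic energy between the minima at the two ends of the path at ωB97M-V/def2-TZVP//B3LYP-D3(BJ)/def2-SVP in the gas phase. We also have a -21.4 kcal/mol reaction energy in electronic energy between the minima at the two ends of the path at B3LYP-D3(BJ)/def2-SVP in the gas phase.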